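Which bonds have to be made and broken in the step `CC(=O)[CH:7]=[N+:6]=[N-:3].C1CC[C:4](=[S:9])C1>>CC(=O)[C@H:7]1[N:6]=[N:3][C:4]2(CCCC2)[S:9]1`, how high is its barrier in the calculation, and what does that barrier say for a next step of the same class?

As drawn, from left to right, this step is a 1,3-dipolar cycloaddition of a diazo compound to a thiocarbonyl group.

C7-S9 and N3-C4 have to be made: these are the two new bonds. No bond breaks outright. C7-N6 drops to a single bond, and S9-C4 drops to a single bond. N6 and N3 are joined by a double bond in the drawing on each side of the arrow, so the drawing shows no change there.

The first reactant is a diazo ketone. C7 is its diazo carbon: it bears one hydrogen and an acetyl group, and it is doubly bonded to N6. N6 carries the formal positive charge, and the end atom N3 carries the formal negative charge and no substituent. The second reactant is cyclopentanethione, a ring of five carbons. C4 is one of them, flanked by two ring methylene groups and doubly bonded to S9, which bears nothing else. The carbon end of the diazo unit thus meets the sulfur, and the nitrogen end meets the thiocarbonyl carbon.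

New in the product is a five-membered ring of C7, N6, N3, C4 and S9, free of formal charges. C4 is now a spiro centre shared with the carbocycle, and C7 is drawn as a stereocentre bearing S9, N6, the acetyl group and its hydrogen.

Electronic energies in the gas phase, barriers from the separated molecules; both levels on geometries from B3LYP-D3(BJ)/def2-SVP.

From B3LYP-D3(BJ)/def2-SVP to B3LYP-D3(BJ)/def2-TZVP this step's barrier goes from 7.0 kcal/mol to 11.0 kcal/mol: by +4.0 kcal/mol.

The class's own record, 34 steps computed alike: a median move of +3.1 kcal/mol, eight of ten from +2.2 kcal/mol to +4.0 kcal/mol: this step lies at the upper edge of that span.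

A next step of this class computed alike: its barrier at B3LYP-D3(BJ)/def2-SVP plus the class's median, give or take 0.9 kcal/mol, is what to expect at B3LYP-D3(BJ)/def2-TZVP: it held in eight of ten or more of these steps.

On this step itself 7.0 kcal/mol with the median added gives 10.1 kcal/mol, 0.9 kcal/mol from the 11.0 kcal/mol at B3LYP-D3(BJ)/def2-TZVP: within that allowance; taken as it is, the barrier at B3LYP-D3(BJ)/def2-SVP misses that at B3LYP-D3(BJ)/def2-TZVP by 4.0 kcal/mol; this step is itself among the 34 steps counted.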